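One bond has to be made in `C/[CH:1]=[C:6](/C)[C:2](N)=[C:3](N)N>>C[CH:1]1[C:3](N)(N)[C:2](N)=[C:6]1C`, and no bond has to break outright: C3-C1 forms. Three bonds of the chain change their order instead. C2-C3 drops to a single bond. C6-C1 drops to a single bond. C2-C6 rises to a double bond.

Read along the open chain, the atoms run C1, C6, C2, C3. The reactant has two double bonds, one between C1 and C6 and one between C2 and C3, joined through the single bond C2-C6. C1 carries a methyl group and a hydrogen, C6 a methyl group, C2 one amino group and C3 two amino groups. The two ends of the chain, C1 and C3, are the atoms that meet. In the product they are joined, so C1, C3, C2 and C6 make a four-membered ring, with its one double bond between C2 and C6. Every substituent stays on the atom that bore it in the reactant.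

The drawings leave several things open: what lies between the two structures, where the transition state stands along the way, and how high the climb is.

Is there an intermediate between these two structures, or one climb and one descent? The path has a single stage.

How does the new bond take shape along that stage? Two conventions come in here. The level is B3LYP-D3(BJ)/def2-SVP in the gas phase and the energies are given in electronic energy, unless something else is named; a barrier is counted from the minimum at the reactant end of the path. The charges are IAO charges and the bond orders are of Wiberg's kind, in the IAO basis. The distance to look at is the one between C3 and C1, the two ends of the chain. 1% into the stretch of the path in which the bonds change, the electronic energy at B3LYP-D3(BJ)/def2-SVP in the gas phase stands at 22.2 kcal/mol above the minimum at the reactant end of the path; C3-C1 is 2.79 Å long (bond order 0.09).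

Where on the path does the transition state lie? The transition state lies at 56% of the stretch of the path in which the bonds change, and judged by how far the bond changes have come, the transition state is central. At that point the reacting atoms form a ring of four atoms.

How high does it stand? The climb comes out as a 40.1 kcal/mol barrier in electronic energy above the minimum at the reactant end of the path at B3LYP-D3(BJ)/def2-SVP in the gas phase. Beside it stands a 42.0 kcal/mol barrier in electronic energy above the minimum at the reactant end of the path at ωB97M-V/def2-TZVP//B3LYP-D3(BJ)/def2-SVP in the gas phase.

And where does the new bond reach the midpoint of its change? C3-C1 is half changed at 60% of the stretch of the path in which the bonds change.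

The path goes on beyond the transition state. The gap between C3 and C1 is again the thing to look at. 75% into the stretch of the path in which the bonds change, the electronic energy at B3LYP-D3(BJ)/def2-SVP in the gas phase stands at 35.5 kcal/mol above the minimum at the reactant end of the path; C3-C1 is 2.00 Å long (bond order 0.67). At 75% of that stretch the path is not yet at its end: the energy there lies 26.7 kcal/mol above the minimum at the product end of the path. The step has an 8.8 kcal/mol reaction energy in electronic energy between the minima at the two ends of the path at B3LYP-D3(BJ)/def2-SVP in the gas phase.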